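Question: for the fragmentation `O[C@H:3]([CH3:9])[C@@H:8]1[O:6][CH2:1]1>>O/[CH:3]=[CH:8]/[CH3:9].[O:6]=[CH2:1]`, what would one expect for the barrier, for the lengths of C9-C3 and C8-O6 at the saddle point and for the position of the transition state, and what does the calculation give?

On seeing the structures, the forecaster thought of a ring fragmentation joined to a methyl shift. The forecaster reasoned that expelling C1 and O6 alone would leave C8 as a divalent carbon, and that the move of the methyl group C9 from C3 to C8 would have to rescue it in the same step. The forecaster argued that a rearrangement of this kind, without acid, base or solvent to stabilise charge, should carry a very large barrier. In the forecaster's view the hydroxyl group on C3 would help somewhat, and the opening of the ring would help as well. The forecaster judged that neither would make up for the near carbene character of C8 or for a methyl group bridging two carbons while the ring comes apart. On geometry, the forecaster reasoned that C8-O6 would have to be largely broken before C8 could accept the methyl group and flatten toward an alkene carbon. The forecaster thought that C9-C3 should also be stretched a long way, since the methyl group would have to be substantially transferred to build the double-bond character that makes the fragmentation feasible. With the breaking mostly done and the new carbon-carbon bond only partly made, the forecaster expected a late transition state.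

Now the drawn structures. The reactant `[CH3:9][C@@H:3](O)[C@H:8]1[CH2:1][O:6]1` holds a three-membered ring of C8, O6 and C1, with C8 bonded to the carbinol carbon C3, which carries the hydroxyl group and the methyl carbon C9. The products are the enol `[CH3:9]/[CH:8]=[CH:3]/O` and `[CH2:1]=[O:6]`. C9-C8 forms. C9-C3 breaks, C8-C1 breaks and C8-O6 breaks. C3-C8 rises to a double bond, and C1-O6 rises to a double bond.

The migrating methyl group is the place to begin. The optimised reactant has C9-C3 at 1.53 Å at the reactant end of the path. At the saddle point the calculation finds C9-C3 at 1.97 Å at the transition state, beside C9-C8 at 1.83 Å. For the bond that the methyl group leaves, the forecast of 2.00 Å for C9-C3 is 0.03 Å longer than the calculated value and counts as a hit.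

Next comes the ring. The carbon-oxygen bond at C8 starts with C8-O6 at 1.42 Å at the reactant end of the path, and the saddle point shows C8-O6 at 2.13 Å at the transition state. The forecast of 2.05 Å for C8-O6 is 0.08 Å shorter than the calculated value and counts as a hit. The other ring bond at C8 goes from C8-C1 at 1.47 Å at the reactant end of the path to C8-C1 at 1.55 Å at the transition state.

How far has each bond come? A convention is needed here: charges are IAO charges and bond orders are Wiberg bond orders in the IAO basis, at B3LYP-D3(BJ)/def2-SVP. In these terms C8-O6 has made 73% of its change in bond order at the transition state, and C9-C3 has made 58% of its change in bond order. For the new bond, C9-C8 has made 51% of its change in bond order, whereas C8-C1 has made 11% of its change in bond order. On the sequence, along the path C8-O6 changes before C8-C1, and along the path C9-C8 changes before C8-C1. The oxygen atom carries a charge of -0.39 e on O6 at the reactant end of the path and a charge of -0.66 e on O6 at the transition state. The structure has a single imaginary frequency of 651i cm-1, and C9-C8 makes up 44% of the stretching of the four forming and breaking bonds in the imaginary mode. Over the whole set, on average the four forming and breaking bonds stand at 48% of their change in bond order at the transition state. Concerning the position of the saddle point, the blind forecast that the transition state would be late does not hold: this is a central transition state.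

Finally the energies, for which the level is ωB97M-V/def2-TZVP//B3LYP-D3(BJ)/def2-SVP in the gas phase and the energies are given in electronic energy, unless something else is named; a barrier is counted from the minimum at the reactant end of the path. The two ends of the path are separated by a reaction energy of 1.0 kcal/mol in electronic energy between the minima at the two ends of the path at ωB97M-V/def2-TZVP//B3LYP-D3(BJ)/def2-SVP in the gas phase. The climb to the saddle point comes out as a 74.7 kcal/mol barrier in electronic energy above the minimum at the reactant end of the path at ωB97M-V/def2-TZVP//B3LYP-D3(BJ)/def2-SVP in the gas phase. Set against this value, the blind forecast of 78.0 kcal/mol for the barrier in electronic energy above the minimum at the reactant end of the path at ωB97M-V/def2-TZVP//B3LYP-D3(BJ)/def2-SVP in the gas phase lies 3.3 kcal/mol over the calculated value.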